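`Fc1ccc([C:5]#[N+:7][CH2-:3])cc1.COCC[C:1]#[CH:9]>>COCC[C:1]1=[CH:9][CH2:3][N:7]=[C:5]1c1ccc(F)cc1`

`Fc1ccc([C:5]#[N+:7][CH2-:3])cc1.COC(=O)OC[C:1]#[CH:9]>>COC(=O)OC[C:1]1=[CH:9][CH2:3][N:7]=[C:5]1c1ccc(F)cc1`

The two reactions drawn here belong to one class: read from left to right, each is a 1,3-dipolar cycloaddition of a nitrile ylide to an alkyne.

The methoxymethyl member and the methoxycarbonyloxy member differ at a single place: the methylene bonded to alkyne carbon C1 bears a methoxymethyl group in the one and a methoxycarbonyloxy group in the other. The changed group thus stands on the atom next to C1, and none of its own atoms gains or loses a bond. In the methoxymethyl member, that group is a methylene joined to the oxygen of a methyl ether. In the methoxycarbonyloxy member, an oxygen links the side-chain methylene to a carbonyl carbon that also bears a methoxy group. The ylide is the same in both reactions. Its C3 is a methylene end with a formal negative charge, bonded to N7, which has a formal positive charge and a triple bond to C5. C5 bears a phenyl ring with fluorine in the para position. Each alkyne is terminal, with a hydrogen on C9. In both reactions, two bonds form, C5-C1 and C3-C9, and no bond is drawn as breaking. C1-C9 is a triple bond in the alkyne and a double bond in the product. The carbon-nitrogen triple bond of the ylide is a double bond in the product. Each product is neutral and contains a five-membered ring with one nitrogen atom. Around that ring run C1, C9, C3, N7 and C5, with the aryl group on C5 and the side chain on C1.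

Either member's barrier starts from the separated molecules; all barriers here are electronic energies in the gas phase; each structure is the one optimised at B3LYP-D3(BJ)/def2-SVP, whatever the level of its energy; gaps of 1.0 kcal/mol or less are left uncalled. At B3LYP-D3(BJ)/def2-SVP one finds a barrier of 6.2 kcal/mol for the methoxymethyl member and of 2.5 kcal/mol for the methoxycarbonyloxy member; between the two lies a gap of 3.7 kcal/mol, the methoxycarbonyloxy member being the lower. At ωB97M-V/def2-TZVP the calculation gives 9.5 kcal/mol for the methoxymethyl member and 5.4 kcal/mol for the methoxycarbonyloxy member, a gap of 4.1 kcal/mol with the methoxycarbonyloxy member as the lower. Going from B3LYP-D3(BJ)/def2-SVP to ωB97M-V/def2-TZVP, the barrier of the methoxymethyl member moves by +3.3 kcal/mol, that of the methoxycarbonyloxy member by +2.9 kcal/mol; taken as the methoxycarbonyloxy member's barrier less the methoxymethyl member's, the gap is -3.7 kcal/mol at B3LYP-D3(BJ)/def2-SVP and -4.1 kcal/mol at ωB97M-V/def2-TZVP, a move of 0.4 kcal/mol. Among 136 counted pairs that 153 reactions of the class form, barriers move by 2.8 kcal/mol in the median, gaps by 0.5 kcal/mol, each taken without its sign; in eight of ten pairs the gap moves by 0.7 kcal/mol at most; where the gap is called at B3LYP-D3(BJ)/def2-SVP, in 99 pairs, the order holds at ωB97M-V/def2-TZVP in 71, turns in none and is too close to call in 28; this pair is one of those counted. With a further pair of the class in view, the estimate of the gap at ωB97M-V/def2-TZVP is the gap at B3LYP-D3(BJ)/def2-SVP, to within 0.7 kcal/mol in eight cases of ten; a single barrier is another matter: its median move, 2.8 kcal/mol, is at least twice the gap's, 0.5 kcal/mol; none of these numbers says how accurate either level is. The gap of this pair moves by 0.4 kcal/mol, which lies within the 0.7 kcal/mol of eight in ten; the methoxycarbonyloxy member has the lower barrier at B3LYP-D3(BJ)/def2-SVP and at ωB97M-V/def2-TZVP alike: the order holds.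

How often such an estimate holds was counted on some computed cases of the class; for further cases it may hold less often.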